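The two reactions are `CC(C)(O)[N:6](C)[O:2][CH3:5]>>CC(C)(O)[N+:6](C)([O-:2])[CH3:5]` and `C[N:6](C#N)[O:2][CH3:5]>>C[N+:6](C#N)([O-:2])[CH3:5]`. In each reactant a methoxy group sits on N6, joined through O2, and its methyl carbon is C5. N6 also bears a methyl group of its own and one further group, and this group alone is changed: the 2-hydroxypropan-2-yl group in `[CH3:5][O:2][N:6](C)C(C)(C)O`, the cyano group in `[CH3:5][O:2][N:6](C)C#N`. The varied group therefore stands directly on an atom that takes up a new bond. Between reactant and product C5-N6 forms and C5-O2 breaks. The three reacting atoms make up a ring of three at the saddle point. As drawn, the product carries a formal positive charge on N6 and a formal negative charge on O2.

From the structures the forecaster reasoned that everything should depend on how readily the lone pair of N6 could be given to a new bond. The forecaster argued that the cyano group would tie this lone pair up by conjugation, and that this gain of the reactant would have to be given up at the saddle point. It reasoned further that a nitrogen turning positive should tolerate a cyano group on it badly. For the other member the forecaster thought that a tertiary alkyl group would leave the lone pair available and would support the growing positive charge. The forecaster also expected the hydroxyl group to lie close enough to O2 to assist the oxygen while negative charge gathered on it. All three arguments should place the 2-hydroxypropan-2-yl member below the cyano member.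

For the energies a convention is needed: what follows is electronic energy at B3LYP-D3/TZVP in the gas phase wherever nothing else is named, with each barrier counted from the reactant as the data set optimised it on its own. The energies are the RGD1 data set's own, at B3LYP-D3/TZVP; the set assigned each saddle point to its reaction with a trained classifier and reports no path followed from any of them at a DFT level; bond orders and charges are ours, at B3LYP-D3(BJ)/def2-SVP on the data set's geometries. On the two barriers: the blind forecast that the 2-hydroxypropan-2-yl member would have the lower barrier holds: the barrier in electronic energy at B3LYP-D3/TZVP in the gas phase (above the reactant as the data set optimised it on its own) for the 2-hydroxypropan-2-yl member, 73.3 kcal/mol, is lower than that for the cyano member, 75.4 kcal/mol. The calculation gives the difference directly: the barrier in electronic energy at B3LYP-D3/TZVP in the gas phase (above the reactant as the data set optimised it on its own) of the cyano member lies 2.1 kcal/mol above that of the 2-hydroxypropan-2-yl member. On the size of that difference: the blind forecast of 8.0 kcal/mol for the gap by which the 2-hydroxypropan-2-yl member would lie below the other, both barriers taken in electronic energy at B3LYP-D3/TZVP in the gas phase (above the reactant as the data set optimised it on its own), came out 5.9 kcal/mol too large.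

Next come the two saddle points, set side by side. The varied group stands on N6, and the bond to ask about at once is C5-N6. For it the calculation finds that the two members are about the same in the C5-N6 distance and the charge on C5, all at the transition state. The other changing bond is C5-O2, and here the calculation finds that C5-O2 at the transition state of the 2-hydroxypropan-2-yl member, 1.89 Å, is shorter than that bond at the transition state of the cyano member, 1.96 Å. According to the calculation, the transition state is central in both members.

For the charges, the bond orders are of Wiberg's kind, in the IAO basis and the charges are IAO charges, at B3LYP-D3(BJ)/def2-SVP on the data set's geometries. On the nitrogen that bears the varied group, the charge on N6 at the transition state of the cyano member, 0.05 e, is more positive than that at the transition state of the 2-hydroxypropan-2-yl member, 0.02 e. On the oxygen that gives up the methyl group, the charge on O2 at the transition state of the 2-hydroxypropan-2-yl member, -0.58 e, is more negative than that at the transition state of the cyano member, -0.54 e. For the product side the calculation finds that the reaction energy in electronic energy at B3LYP-D3/TZVP in the gas phase (between the molecules of the two sides, each as the data set optimised it on its own) for the cyano member, 27.6 kcal/mol, is higher than that for the 2-hydroxypropan-2-yl member, 7.2 kcal/mol.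

Which bond length at the transition state goes along with the barrier here? In this pair the lower barrier in electronic energy at B3LYP-D3/TZVP in the gas phase goes with the shorter C5-O2 distance at the transition state.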